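Begin with what the drawing settles and ask what it leaves open. The azide `N#CC[N:1]=[N+:7]=[N-:6]` has three nitrogens in a row. N1 carries the cyanomethyl group, N7 stands in the middle, and N6 is the terminal nitrogen. The alkene `C/[CH:8]=[CH:2]/[N+](=O)[O-]` has two reacting carbons: C2 carries the nitro group and C8 carries the methyl group.

The two ends of the azide can meet the two ends of the alkene in two ways, and each way closes a ring of five atoms. What does each way make? On the nitro-bearing carbon at terminal nitrogen path, N1-C8 and N6-C2 form: `N#CC[N:1]=[N+:7]=[N-:6].C/[CH:8]=[CH:2]/[N+](=O)[O-]>>C[C@H:8]1[N:1](CC#N)[N:7]=[N:6][C@@H:2]1[N+](=O)[O-]`. On the nitro-bearing carbon at substituted nitrogen path, N1-C2 and N6-C8 form: `N#CC[N:1]=[N+:7]=[N-:6].C/[CH:8]=[CH:2]/[N+](=O)[O-]>>C[C@H:8]1[N:6]=[N:7][N:1](CC#N)[C@@H:2]1[N+](=O)[O-]`. On either path C8-C2 and N1-N7 drop to single bonds. The drawing gives the connections and says nothing yet about energy.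

What could tell the two apart before any energy is known? The forecaster reasoned that electrons would flow from the azide into the alkene. It mistook N6 for the donor end, which in an azide is the substituted nitrogen, N1. The forecaster expected C8 to be the electrophilic site and C2 to take up the negative charge. It supposed that the alkyl group on N1 should stabilise developing positive character there, which is probably mistaken, since cyanomethyl withdraws electrons. The forecaster argued that the reverse pairing would, on those premises, pair poorly at both ends and would bring the cyanomethyl group into contact with the methyl group. The forecaster expected that the nitro-bearing carbon at substituted nitrogen path would have the lower barrier. The forecaster judged that the gap would be clear but not overwhelming.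

Energies are given in electronic energy at ωB97M-V/def2-TZVP//B3LYP-D3(BJ)/def2-SVP in the gas phase, unless something else is named, and a barrier is counted from the separated molecules. The blind forecast that the nitro-bearing carbon at substituted nitrogen path would have the lower barrier does not hold: the barrier in electronic energy above the separated molecules at ωB97M-V/def2-TZVP//B3LYP-D3(BJ)/def2-SVP in the gas phase on the nitro-bearing carbon at terminal nitrogen path, 16.8 kcal/mol, is lower than that on the nitro-bearing carbon at substituted nitrogen path, 18.7 kcal/mol.

How far apart do the two paths stand? The nitro-bearing carbon at terminal nitrogen path is favoured over the nitro-bearing carbon at substituted nitrogen path, of the paths computed, and the barrier in electronic energy above the separated molecules at ωB97M-V/def2-TZVP//B3LYP-D3(BJ)/def2-SVP in the gas phase of the nitro-bearing carbon at substituted nitrogen path lies 1.9 kcal/mol above that of the nitro-bearing carbon at terminal nitrogen path. Now the size of that gap. The blind forecast of 3.0 kcal/mol for the gap by which the nitro-bearing carbon at substituted nitrogen path would lie below the other, both barriers taken in electronic energy above the separated molecules at ωB97M-V/def2-TZVP//B3LYP-D3(BJ)/def2-SVP in the gas phase, came out 4.9 kcal/mol too large.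

A barrier is one number, and a sceptic wants to see the structures behind it. What has to be known about the two saddle points? The bond orders are of Wiberg's kind, in the IAO basis and the charges are IAO charges, at B3LYP-D3(BJ)/def2-SVP. The opening question is where each one stands on its way to the ring. The transition state is early in both paths. Each new bond can then be asked about in turn. N1-C8 has covered 42% of the way to its product bond order at the transition state of the nitro-bearing carbon at terminal nitrogen path, and N6-C2 has covered 32% of the way to its product bond order. Across the ring of the rival structure, N1-C2 has covered 33% of the way to its product bond order at the transition state of the nitro-bearing carbon at substituted nitrogen path, and N6-C8 has covered 43% of the way to its product bond order.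

Do the charges on the reacting atoms set the two structures apart? Start with the substituted nitrogen: the charge on N1 at the transition state of the nitro-bearing carbon at terminal nitrogen path, -0.19 e, and that at the transition state of the nitro-bearing carbon at substituted nitrogen path, -0.18 e, are about the same. For the terminal nitrogen, the charge on N6 at the transition state of the nitro-bearing carbon at terminal nitrogen path, -0.10 e, is more positive than that at the transition state of the nitro-bearing carbon at substituted nitrogen path, -0.13 e. The alkene carbons remain, and the calculation gives a charge of -0.14 e on C2 at the transition state of the nitro-bearing carbon at terminal nitrogen path beside a charge of -0.05 e on C8. The rival structure has a charge of -0.08 e on C2 at the transition state of the nitro-bearing carbon at substituted nitrogen path beside a charge of -0.10 e on C8.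

What about the two rings once they are closed? The reaction energy in electronic energy between the separate, relaxed molecules of the two sides at ωB97M-V/def2-TZVP//B3LYP-D3(BJ)/def2-SVP in the gas phase on the nitro-bearing carbon at terminal nitrogen path, -28.9 kcal/mol, is higher than that on the nitro-bearing carbon at substituted nitrogen path, -33.3 kcal/mol.

One check is left: what do the barriers look like at the level used for the geometries? The barrier in electronic energy above the separated molecules at B3LYP-D3(BJ)/def2-SVP in the gas phase on the nitro-bearing carbon at terminal nitrogen path, 11.5 kcal/mol, and that on the nitro-bearing carbon at substituted nitrogen path, 12.4 kcal/mol, are about the same.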